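Read from the drawn structures, the three-atom partner `C/[N+:2]([CH2-:8])=[CH:1]/C#N` carries a formal positive charge on N2 and a formal negative charge on the methylene carbon C8. N2 bears a methyl group. C1, the other carbon bonded to N2, bears a cyano group and one hydrogen. The second partner, `CC[C:6]#[CH:9]`, is a terminal alkyne: C9 carries only hydrogen, while C6 carries an ethyl group. In the product `CC[C:6]1=[CH:9][C@H:1](C#N)[N:2](C)[CH2:8]1` the atoms C1, N2, C8, C6 and C9 make up a five-membered ring. Two new bonds are needed for this. C1-C9 forms between the carbon with the cyano group and the unsubstituted alkyne carbon. C8-C6 forms between the methylene carbon and the alkyne carbon with the ethyl group. C9-C6, drawn as a triple bond in the alkyne, is drawn as a double bond in the ring, and N2-C1 drops from a double bond to a single bond.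

The structures say which bonds change, and they leave the energies open. How high is the saddle point above the two separate molecules? How much energy does the ring closure set free? And how far does each answer depend on the level at which it is evaluated?

The convention comes before any number: the level is B3LYP-D3(BJ)/def2-SVP in the gas phase and the energies are given in electronic energy, unless something else is named; a barrier is counted from the separated molecules. The saddle point and the minima on both sides were optimised at that level only, and every other level enters as a single point on those structures. For the geometry's own level the calculation finds a barrier of 2.5 kcal/mol in electronic energy above the separated molecules at B3LYP-D3(BJ)/def2-SVP in the gas phase. The ring closure comes with a -72.9 kcal/mol reaction energy in electronic energy between the separate, relaxed molecules of the two sides at B3LYP-D3(BJ)/def2-SVP in the gas phase.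

The next entry keeps the name of the method and changes the basis set, which yields a barrier of 5.1 kcal/mol in electronic energy above the separated molecules at B3LYP-D3(BJ)/def2-TZVP//B3LYP-D3(BJ)/def2-SVP in the gas phase. Against the starting value, in electronic energy in the gas phase, the change from B3LYP-D3(BJ)/def2-SVP to B3LYP-D3(BJ)/def2-TZVP//B3LYP-D3(BJ)/def2-SVP raises the barrier, counted from the separated molecules, by 2.7 kcal/mol. The accompanying value for the products is a -65.9 kcal/mol reaction energy in electronic energy between the separate, relaxed molecules of the two sides at B3LYP-D3(BJ)/def2-TZVP//B3LYP-D3(BJ)/def2-SVP in the gas phase.

Two further levels remain. One of them has a barrier of 4.0 kcal/mol in electronic energy above the separated molecules at M06-2X/6-311+G(d,p)//B3LYP-D3(BJ)/def2-SVP in the gas phase, and in electronic energy in the gas phase, the change from B3LYP-D3(BJ)/def2-SVP to M06-2X/6-311+G(d,p)//B3LYP-D3(BJ)/def2-SVP raises the barrier, counted from the separated molecules, by 1.5 kcal/mol. It is paired with a -73.4 kcal/mol reaction energy in electronic energy between the separate, relaxed molecules of the two sides at M06-2X/6-311+G(d,p)//B3LYP-D3(BJ)/def2-SVP in the gas phase.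

The other one returns a barrier of 4.8 kcal/mol in electronic energy above the separated molecules at ωB97M-V/def2-TZVP//B3LYP-D3(BJ)/def2-SVP in the gas phase, along with a -76.5 kcal/mol reaction energy in electronic energy between the separate, relaxed molecules of the two sides at ωB97M-V/def2-TZVP//B3LYP-D3(BJ)/def2-SVP in the gas phase. As for the difference, in electronic energy in the gas phase, the change from B3LYP-D3(BJ)/def2-SVP to ωB97M-V/def2-TZVP//B3LYP-D3(BJ)/def2-SVP raises the barrier, counted from the separated molecules, by 2.4 kcal/mol.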